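`FC(F)(F)[C:7]#[CH:5].Cl[B:2](Cl)[Cl:8]>>FC(F)(F)/[C:7](=[CH:5]/[B:2](Cl)Cl)[Cl:8]`

`Br[C:7]#[CH:5].Cl[B:2](Cl)[Cl:8]>>Cl[B:2](Cl)/[CH:5]=[C:7](/Br)[Cl:8]`

One class holds both reactions shown: taken from left to right as drawn, either one is a haloboration of an alkyne, boron and the halogen adding to one side over four centres.

One swap separates the two structures: the trifluoromethyl member has a trifluoromethyl group on C7 where the bromo member has a bromine atom. Left-hand sides first. Each holds two separate molecules: a terminal alkyne, with C5 and C7 joined by a triple bond, and boron trichloride, with Cl8 as one of the three chlorines on B2. Each right-hand side is one molecule, an alkene: C5 bears the boron with its two remaining chlorines, and C7 bears Cl8. The bonds are the same for both members. C5-B2 and C7-Cl8 stand on the right-hand side and are absent from the left-hand side; B2-Cl8 stands on the left-hand side and is gone from the right-hand side. C5-C7 is a triple bond on the left-hand side and a double bond on the right-hand side. Now the varied group. On both sides it stands directly on C7, an atom whose bonds change, and one bond from C5. On the right-hand side it shares C7 with Cl8 and stands two bonds from B2.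

Reaction energies are ranked with their signs, the more negative being the lower, and not ranked at 1.0 kcal/mol or less apart; either member's reaction energy is a difference between the separate, relaxed molecules of the two sides: right-hand side less left-hand side; only the kind of energy changes; level and medium stay B3LYP-D3(BJ)/def2-SVP and the gas phase; the structures of reactants and products were optimised once, at B3LYP-D3(BJ)/def2-SVP, and their harmonic frequencies come from that level too; in the free energies the temperature is 298.15 K and each molecule is an ideal gas at 1 atm; two molecules end as one in both reactions: translation and rotation are given up for vibration, a loss of entropy that the free energy counts and the electronic energy does not.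

In electronic energy, -25.0 kcal/mol is computed as the reaction energy of the trifluoromethyl member, -26.5 kcal/mol as that of the bromo member, so that the bromo member lies 1.5 kcal/mol lower.

The reaction energies in free energy are -12.3 kcal/mol (the trifluoromethyl member) and -14.5 kcal/mol (the bromo member); the bromo member's reaction energy is the lower of the two, by 2.2 kcal/mol.

On paper, the bromo member's reaction forwards and the trifluoromethyl member's backwards add up to an exchange, whose energy is the bromo member's reaction energy less the trifluoromethyl member's.

As the kind of energy changes, the trifluoromethyl member's reaction energy shifts by +12.7 kcal/mol, the bromo member's by +12.0 kcal/mol; that takes the difference from -1.5 kcal/mol to -2.2 kcal/mol: a change of 0.7 kcal/mol.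

For this class the count runs over 52 pairs, which draw on 61 reactions: signs aside, the median is 14.0 kcal/mol for a reaction energy's shift and 0.4 kcal/mol for a difference's change, and 0.8 kcal/mol bounds the change in eight pairs out of ten; a lower member is named in electronic energy in 28 pairs; in free energy that member stays lower in 25, gives way in none, and the call is too close in 3; the pairs counted for the class include this pair.

If a pair is a new one of this class, take the difference in free energy to be its value in electronic energy: within 0.8 kcal/mol of that value eight times out of ten; of the 28 ranked pairs the ranking survives in 25; for a single reaction energy the median shift is 14.0 kcal/mol: at least twice a difference's 0.4 kcal/mol; whether the harmonic treatment is right in itself, these counts do not say.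

Carried over unchanged, this pair's difference would be off by 0.7 kcal/mol, within the 0.8 kcal/mol allowed; and the bromo member keeps the lower reaction energy from electronic energy to free energy.

How often such an estimate holds was counted on some computed cases of the class; for further cases it may hold less often.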